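How high is the barrier when a rhodium complex cleaves a ring carbon-hydrogen bond of its own pyrazine ligand? The step is drawn here: `[Rh+2:4]<-1<-2<-3<-4(<-[n:3]5c(N[C@H](c6ccccc6)CO)cncc5-c5[cH:1]c6c(n[nH]c6cc5)C)([O:6]C(C)=[O:5])<-[c-]5(C)[c]4(C)[c]1(C)[c]3([c]25C)C>>[Rh+2:4]<-1<-2<-3<-4<-5([c:1]6c(-c7[n:3]5c(cnc7)N[C@H](c5ccccc5)CO)ccc5c6c(n[nH]5)C)(<-[O:6]=C([OH:5])C)<-[c-]5(C)[c]1([c]2(C)[c]4([c]53C)C)C`

The step is a carbon-hydrogen cleavage at rhodium in which a bound carboxylate takes the hydrogen. Arrows mark atoms through which ligands lend electrons to the metal, and neighbouring carbons with arrows are held side-on as one unit. Behind both geometries and energies stands OrbMol v2, which is a neural network potential. The ligands of Rh4 at the start include pentamethylcyclopentadienyl and acetate. The acetate holds the metal through O6, and O5 is the carbonyl oxygen of the same group. A further ligand atom is N3, a nitrogen of the pyrazine ring. One carbon beside N3 carries an amino side chain, with a phenyl group and a hydroxymethyl group on its stereocentre. The other carbon beside N3 carries a methylindazole, and the ring carbon C1 of that unit bears H1. Though it is not drawn, at the start C1 is in contact with Rh4. As drawn, Rh4-C1 and H1-O5 form, and C1-H1 breaks. In the end form, acetic acid sits on the metal through O6, and one ring runs through Rh4, N3 and C1.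

How far does C1 travel toward the metal, and how far has H1 left C1 in the transition state? At the transition state Rh4-C1 reads 2.22 Å; it is 2.55 Å in the first minimum and 2.07 Å in the second minimum. In the first minimum C1-H1 is 1.09 Å, at the transition state 1.37 Å. H1-O5 is 1.28 Å at the saddle point and 0.99 Å in the second minimum. Does the acetate stay on the metal, and does the pyrazine nitrogen keep its place? Rh4-O6 passes from 2.07 Å through 2.13 Å at the saddle point to 2.18 Å. Rh4-N3 is 2.12 Å in the first minimum, 2.10 Å at the saddle point and 2.09 Å in the second minimum. What angles frame the transfer? At the saddle point the angle C1-H1-O5 comes to 167°. The angle O6-Rh4-C1 measures 100° at the saddle. At the saddle point the angle N3-Rh4-C1 is 76°, in the second minimum 78°.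

The energies rest on a defined setup. The system is a singly charged cation, treated without a counterion. OrbMol v2 imitates ωB97M-V/def2-TZVPD, and a small network taught at that level on like steps corrected its electronic energies. Electronic energies include no zero-point energy, while a hydrogen moves in this step. Barriers start from the starting form, as gas-phase electronic energy. The path from the first minimum crosses an 8.9 kcal/mol barrier. One initial conformer underlies the barrier. The start is the form with one arm of the carboxylate free, and the cost of reaching it from the chelate is not counted. Counted from the start, the final form is 2.1 kcal/mol lower. The second minimum faces a barrier of 11.0 kcal/mol for the way back. This is a single step of the cycle, from a complex taken as formed.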